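`CC(C)[NH:6][C:3](=O)[CH2:8]O`

As drawn, an isopropyl group and the hydrogen H6 sit on N6, and a hydroxyl group sits on C8, the carbon next to the carbonyl carbon C3, in the reaction `CC(C)[NH:6][C:3](=O)[CH2:8]O>>CC(C)[N:6]=[C:3]=O.O[CH3:8]`. The steps of its class are taken from two public data sets and computed anew: those in which the same pattern of bonds between the same elements forms, breaks and changes in order.

The reactant, `CC(C)[NH:6][C:3](=O)[CH2:8]O`, is a secondary amide. Its nitrogen N6 has three neighbours: the central carbon of the isopropyl group, H6 and C3. C3 also has three neighbours: N6, the carbonyl oxygen and C8. C8 is a methylene carbon, with two hydrogens and the hydroxyl group, and a single bond joins it to C3. The reactant and both products are neutral, and no atom in them carries a formal charge.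

One molecule stands on the left of the arrow and two on the right, so the chain of the amide is cut in this step. C8-C3 breaks, and that is the cut. N6-H6 breaks. C8-H6 forms, which places H6 on the carbon that has just left C3. N6-C3 rises to a double bond. The isopropyl group, the hydroxyl group and the carbonyl oxygen stay attached to the atoms that carry them, and none of their bonds is among those that change. At the saddle point the reacting atoms N6, H6, C8 and C3 form a ring of four atoms.

The products are isopropyl isocyanate, `CC(C)[N:6]=[C:3]=O`, and methanol, `[CH3:8]O`. The new double bond N6-C3 leaves C3 with two neighbours, N6 and the oxygen, and N6 with two, C3 and the isopropyl group. C8 now bears the former H6 as its third hydrogen, beside the hydroxyl group.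

On geometries from B3LYP-D3(BJ)/def2-SVP throughout: electronic energies in the gas phase, with barriers from the minimum at the reactant end of the path. This step's barrier is 86.5 kcal/mol at M06-2X/def2-TZVP and 87.0 kcal/mol at ωB97M-V/def2-TZVP: it moves by +0.5 kcal/mol. Over 175 steps of the class, computed alike, that change has a median of -0.5 kcal/mol; its middle eight tenths run from -2.0 kcal/mol to +0.7 kcal/mol: this step lies inside that span. A small median move, -0.5 kcal/mol: what counts on a next step of this class computed alike is the allowance, 1.5 kcal/mol around the barrier at M06-2X/def2-TZVP with the median added: it held in eight of ten or more of these steps. For this step too the sum came within the allowance: 86.0 kcal/mol, 1.0 kcal/mol from its barrier at ωB97M-V/def2-TZVP; taken as it is, the barrier at M06-2X/def2-TZVP misses that at ωB97M-V/def2-TZVP by 0.5 kcal/mol; this step is itself among the 175 steps counted.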